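The forecaster thought at once of a sigmatropic shift on seeing `C=COC/C=C\CCC` beside `C=C[C@H](CC=O)CCC`. Let us put the labelled reaction on the board so that we all speak of the same atoms: `CCC/[CH:9]=[CH:8]\[CH2:6][O:5][CH:4]=[CH2:1]>>CCC[C@@H:9]([CH2:1][CH:4]=[O:5])[CH:8]=[CH2:6]`. Reading the drawing, C1-C9 forms and O5-C6 breaks. The other four bonds of the array shuffle accordingly: C4-O5 rises to a double bond, C6-C8 rises to a double bond, C1-C4 drops to a single bond, and C8-C9 drops to a single bond. The reacting atoms close a ring of six atoms at the saddle point, and here that ring is a boat.

Now we follow the reasoning made from the structures alone. The forecaster reasoned that the propyl group on C9 would add a small cost to bringing the two carbon ends near each other. It reasoned that a boat should cost more than the corresponding chair, and that the cis alkyl group would weigh on the chair and so soften that penalty. The forecaster assumed a typical chair value as its base, and it thought the boat surcharge should sit on top of that. For the geometry, the forecaster pictured a long forming carbon-carbon contact and a stretched carbon-oxygen bond, and it thought that a boat should open both distances a touch further. The forecaster saw no polar groups, so it expected no charge separation to skew the picture. The forecaster judged that both bonds would be changed to comparable degrees, so it expected a central transition state.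

We turn to the optimised saddle point, which carries a single imaginary frequency of 398i cm-1. We begin with the geometry, and the new carbon-carbon contact is where we look: the structure has C1-C9 at 2.47 Å at the transition state. The forecast of 2.27 Å for C1-C9 is 0.20 Å shorter than the calculated value. For scale, the finished bond is C1-C9 at 1.54 Å at the product end of the path. The ether bond comes next, starting from O5-C6 at 1.42 Å at the reactant end of the path. At the saddle point we find O5-C6 at 2.02 Å at the transition state. As to that distance, the forecast of 1.96 Å for O5-C6 is 0.06 Å shorter than the calculated value and counts as a hit.

Next we ask how high the saddle point lies. A word on conventions: energies are given in electronic energy at PBE0-D3(BJ)/def2-TZVP//B3LYP-D3(BJ)/def2-SVP in the gas phase, unless something else is named, and a barrier is counted from the minimum at the reactant end of the path. The climb comes out as a barrier of 34.9 kcal/mol in electronic energy above the minimum at the reactant end of the path at PBE0-D3(BJ)/def2-TZVP//B3LYP-D3(BJ)/def2-SVP in the gas phase. On the height, then: the blind forecast of 34.0 kcal/mol for the barrier in electronic energy above the minimum at the reactant end of the path at PBE0-D3(BJ)/def2-TZVP//B3LYP-D3(BJ)/def2-SVP in the gas phase lies 0.9 kcal/mol under the calculated value and counts as a hit. Beyond the saddle point the path ends with a reaction energy of -13.5 kcal/mol in electronic energy between the minima at the two ends of the path at PBE0-D3(BJ)/def2-TZVP//B3LYP-D3(BJ)/def2-SVP in the gas phase.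

What remains is where along the change the saddle point sits. For that we need bond orders, and the bond orders are of Wiberg's kind, in the IAO basis and the charges are IAO charges, at B3LYP-D3(BJ)/def2-SVP. The two bonds of interest show C1-C9 with a bond order of 0.28 at the transition state and O5-C6 with a bond order of 0.36. Put as progress, C1-C9 has covered 28% of the way to its product bond order, while O5-C6 has covered 62% of the way to its product bond order. The two bonds have thus changed less evenly than the forecaster expected, with O5-C6 further along. In the calculation on average the two forming and breaking bonds stand at 45% of their change in bond order. The blind forecast that the transition state would be central holds: the transition state is central.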